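As drawn, the diene `[CH2:2]=[CH:1]/[CH:3]=[CH:6]/F` carries a fluorine on C6, one end of its four-carbon chain, while the other end, C2, is an unsubstituted methylene. Its partner `[O:5]=[CH:4]C1CC1` is an aldehyde whose carbonyl carbon C4 bears a cyclopropyl ring. In the product `F[C@@H:6]1[CH:3]=[CH:1][CH2:2][O:5][C@@H:4]1C1CC1` a new bond C6-C4 forms and a new bond C2-O5 forms. The bonds C6-C3 and C1-C2 each drop to a single bond, C3-C1 rises to a double bond, and C4-O5 drops to a single bond. The reacting atoms form a ring of six atoms at the transition state, which is endo.

The forecaster reasoned that the fluorine should pull electron density out of the diene and weaken its donation toward the aldehyde. It reasoned that the cyclopropyl group would act as a mild donor and make the carbonyl a poorer acceptor. From this pairing the forecaster expected a barrier above that of an all-carbon cycloaddition of like partners. For the reaction energy the forecaster argued that the trade of two pi bonds for two sigma bonds should release energy, but that the strength of the carbonyl double bond would reduce the release. It thought that the cis neighbours on the new ring and the lost conjugation of the diene would reduce it further.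

A convention comes before any value: barriers are counted from the separated molecules; unless something else is named they are given in electronic energy, in the gas phase, at ωB97M-V/def2-TZVP//B3LYP-D3(BJ)/def2-SVP. For this saddle point the calculation finds a 29.4 kcal/mol barrier in electronic energy above the separated molecules at ωB97M-V/def2-TZVP//B3LYP-D3(BJ)/def2-SVP in the gas phase. On the height of the climb, the blind forecast of 32.0 kcal/mol for the barrier in electronic energy above the separated molecules at ωB97M-V/def2-TZVP//B3LYP-D3(BJ)/def2-SVP in the gas phase came out 2.6 kcal/mol too high. The two sides of the equation are separated by a reaction energy in electronic energy between the separate, relaxed molecules of the two sides at ωB97M-V/def2-TZVP//B3LYP-D3(BJ)/def2-SVP in the gas phase that comes to -24.4 kcal/mol. The blind forecast of -15.0 kcal/mol for the reaction energy in electronic energy between the separate, relaxed molecules of the two sides at ωB97M-V/def2-TZVP//B3LYP-D3(BJ)/def2-SVP in the gas phase came out 9.4 kcal/mol too high.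

The same saddle point can be quoted in other kinds of energy. With vibrations included at their lowest level, going from electronic energy to electronic energy with zero-point energy at B3LYP-D3(BJ)/def2-SVP in the gas phase raises the barrier, counted from the separated molecules, by 1.8 kcal/mol. For the thermal step, going from electronic energy to enthalpy at B3LYP-D3(BJ)/def2-SVP in the gas phase moves the barrier, counted from the separated molecules, by 0.7 kcal/mol, which counts as about the same. The free energy of activation is the difference in free energy between the transition state and the chosen starting point, the quantity that enters a rate expression. Quoted in that way, the step has a 44.6 kcal/mol barrier in free energy (harmonic, 1 atm) above the separated molecules at ωB97M-V/def2-TZVP//B3LYP-D3(BJ)/def2-SVP in the gas phase. A different handling of the soft vibrations yields a 45.0 kcal/mol barrier in free energy (low modes after Grimme, 1 atm) above the separated molecules at ωB97M-V/def2-TZVP//B3LYP-D3(BJ)/def2-SVP in the gas phase. A change of standard state leads to a 42.7 kcal/mol barrier in free energy (harmonic, 1 M) above the separated molecules at ωB97M-V/def2-TZVP//B3LYP-D3(BJ)/def2-SVP in the gas phase.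

There remains the starting point of the count. The two molecules form a complex ahead of the saddle point, and from there the computed value is a 31.6 kcal/mol barrier in electronic energy above the complex of the two partners at ωB97M-V/def2-TZVP//B3LYP-D3(BJ)/def2-SVP in the gas phase. In free energy the same zero corresponds to a 36.0 kcal/mol barrier in free energy (harmonic, 1 atm) above the complex of the two partners at ωB97M-V/def2-TZVP//B3LYP-D3(BJ)/def2-SVP in the gas phase.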